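For this step, `[H]/N=[C:4](/C)[N:5](N)[C:9](/C=N/[H])=[CH2:1]>>[H]/N=[C:4](/C)[CH2:1][C:9](/C=N/[H])=[N:5]/N`, which bonds have to be made and broken, and how far apart do its barriers lie at two levels of theory?

The bond to make is C4-C1, and the bond to break is N5-C4. By its class are meant the steps of two public data sets, computed anew, that share its pattern of bonds formed, broken and changed in order between the same elements.

Let us take the reactant atom by atom. C4 is an imine carbon: it carries a methyl group, a double bond to a nitrogen that bears one hydrogen, and a single bond to N5. C4 and N5 belong to one amidine unit. N5 has three single bonds, to C4, to C9 and to an amino group. C9 is an alkene carbon, with a double bond to C1, a methylene end. Its remaining bond goes to a side chain: a carbon that bears one hydrogen and has a double bond to a second imine nitrogen, which also bears one hydrogen. The molecule as drawn is an open chain and holds no ring.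

Now the changes. C4 keeps its methyl group and its imine nitrogen, and it exchanges N5 for C1 as its third partner. N5-C9 rises to a double bond, and C9-C1 drops to a single bond. C1 keeps its two hydrogens throughout. At the saddle point, the reacting atoms C4, N5, C9 and C1 form a ring of four atoms.

What is new in the product is a methylene bridge, C1, between C4 and C9, and a hydrazone unit, in which N5 bears the amino group and has its double bond to C9.

Gas phase, electronic energies, barriers from the minimum at the reactant end of the path; the geometries come from B3LYP-D3(BJ)/def2-SVP. -0.5 kcal/mol: by so much this step's barrier moves from M06-2X/def2-TZVP, 57.6 kcal/mol, to ωB97M-V/def2-TZVP, 57.1 kcal/mol. For that change the class's median is -1.6 kcal/mol over 196 steps computed alike; eight of ten lie between -2.2 kcal/mol and 0.0 kcal/mol; this step lies inside that span. For a next step of this class computed alike: add the class's median to the barrier at M06-2X/def2-TZVP and allow for 1.6 kcal/mol: in eight of ten or more of these steps the sum lay that near the barrier at ωB97M-V/def2-TZVP. For this step too the sum came within the allowance: 56.0 kcal/mol, 1.1 kcal/mol from its barrier at ωB97M-V/def2-TZVP; without the median added the miss is 0.5 kcal/mol; this step is itself among the 196 steps counted.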